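Which bonds does the step `COc1ccc([C:7]#[N+:9][CH2-:5])cc1.CO[CH:6]=[CH2:2]>>COc1ccc([C:7]2=[N:9][CH2:5][C@@H:6](OC)[CH2:2]2)cc1` make and lose, what sits at its reacting atoms, and how does the step stand within its class?

As drawn, from left to right, this step is a 1,3-dipolar cycloaddition of a nitrile ylide to an alkene.

The bonds to be made are C7-C2 and C5-C6, and C2-C6 drops to a single bond; no pair of atoms bonded on the left is parted on the right. One partner is the nitrile ylide `[CH2-:5][N+:9]#[C:7]c1ccc(OC)cc1`, a chain of the three atoms C7, N9 and C5. C7 is triply bonded to N9 and bears a para-methoxyphenyl ring and no hydrogen. N9 carries the formal positive charge. C5, a methylene carbon joined to N9, carries the formal negative charge. The other partner is methyl vinyl ether `[CH2:2]=[CH:6]OC`, whose double bond joins C6 and C2. C6 bears one hydrogen and the methoxy group, and C2 is the methylene end of the alkene. The right side holds one molecule, `COc1ccc([C:7]2=[N:9][CH2:5][C@@H:6](OC)[CH2:2]2)cc1`, with no formal charges. Its five-membered ring runs C7, N9, C5, C6, C2 and back to C7. Between C7 and N9 the product has a double bond where the ylide has a triple bond. The oxygen-bearing carbon C6 stands in the ring beside the methylene carbon C5, and the methylene carbon C2 stands beside the aryl-bearing carbon C7. C6 is a stereocentre, drawn in one configuration.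

A reaction energy is the difference between the separate, relaxed molecules of the two sides; the energies are electronic, in the gas phase; both levels are run on one set of geometries, from B3LYP-D3(BJ)/def2-SVP. At M06-2X/def2-TZVP this step's reaction energy is -69.8 kcal/mol; at ωB97M-V/def2-TZVP it is -73.8 kcal/mol, a shift of -4.0 kcal/mol. Over 262 counted steps of this class, shifts run from -4.3 kcal/mol to -3.4 kcal/mol in eight cases of ten, with a median of -3.8 kcal/mol; this step, one of those counted, lies inside that span. Given a further step of the class, its reaction energy at M06-2X/def2-TZVP less 3.8 kcal/mol stands for the one at ωB97M-V/def2-TZVP, usually to within 0.5 kcal/mol, as far as that span reaches from the median; that margin is on the change of level alone. This step by the rule: -69.8 kcal/mol less 3.8 kcal/mol comes to -73.6 kcal/mol; the value computed at ωB97M-V/def2-TZVP is -73.8 kcal/mol, a gap of 0.2 kcal/mol, inside the margin.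

How often such an estimate holds was counted on some computed cases of the class; for further cases it may hold less often.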